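All four paths start from the same two molecules, the diene `Cl[C:4]([CH:9]=[CH2:3])=[CH2:6]` and the unsaturated aldehyde `CC/[CH:1]=[CH:5]/C=O`. On the diene, the chlorine stands on C4, C3 and C6 are the two ends, and C9 is the inner carbon that carries a hydrogen. On the aldehyde, C1 carries the ethyl group and C5 carries the formyl group. Each path joins the two ends of the diene to C1 and C5, and a six-membered carbon ring closes. Whatever the path, C9-C4 rises to a double bond, and C3-C9, C4-C6 and C1-C5 each drop to a single bond. At every transition state the reacting atoms form a ring of six atoms, and the aldehyde's carbonyl group is s-cis to the reacting C1-C5 double bond.

What differs is the pairing of the ends, and the name exo or endo. On the meta paths, C3-C1 and C6-C5 form, as in `Cl[C:4]([CH:9]=[CH2:3])=[CH2:6].CC/[CH:1]=[CH:5]/C=O>>CC[C@@H:1]1[CH2:3][CH:9]=[C:4](Cl)[CH2:6][C@H:5]1C=O`. On the para paths, C3-C5 and C6-C1 form, as in `Cl[C:4]([CH:9]=[CH2:3])=[CH2:6].CC/[CH:1]=[CH:5]/C=O>>CC[C@H:1]1[CH2:6][C:4](Cl)=[CH:9][CH2:3][C@@H:5]1C=O`. Each pairing comes in an exo and an endo form. The exo meta path ends at `CC[C@@H]1CC=C(Cl)C[C@H]1C=O` and the endo meta path at `CC[C@H]1CC=C(Cl)C[C@@H]1C=O`; the exo para path ends at `CC[C@H]1CC(Cl)=CC[C@@H]1C=O` and the endo para path at `CC[C@@H]1CC(Cl)=CC[C@H]1C=O`. Within each pairing these drawings are mirror images, and the hand drawn is arbitrary: each path gives both enantiomers. Three things are open. Does the pairing of the ends change the barrier? Does exo or endo change it? And which of the two new bonds has come further at each transition state?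

Start with the exo meta path, and with a word on how bond change is counted: bond orders are Wiberg bond orders in the IAO basis, at B3LYP-D3(BJ)/def2-SVP. C3-C1 stands at 45% of its change in bond order at the transition state of the exo meta path, and C6-C5 stands at 28% of its change in bond order. The two forming bonds have made 36% of their change in bond order on average. Now for the height of this saddle point. The level is ωB97M-V/def2-TZVP//B3LYP-D3(BJ)/def2-SVP in the gas phase and the energies are given in electronic energy, unless something else is named; a barrier is counted from the separated molecules. The calculation gives this transition state a 19.4 kcal/mol barrier in electronic energy above the separated molecules at ωB97M-V/def2-TZVP//B3LYP-D3(BJ)/def2-SVP in the gas phase on the exo meta path.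

Now swap the pairing and keep the exo name. C3-C5 stands at 25% of its change in bond order at the transition state of the exo para path, and C6-C1 stands at 47% of its change in bond order. The two forming bonds have made 36% of their change in bond order on average. In the calculation this path comes to an 18.4 kcal/mol barrier in electronic energy above the separated molecules at ωB97M-V/def2-TZVP//B3LYP-D3(BJ)/def2-SVP in the gas phase on the exo para path.

Next come the endo forms, starting with the meta pairing. C3-C1 stands at 45% of its change in bond order at the transition state of the endo meta path, and C6-C5 stands at 26% of its change in bond order. The two forming bonds have made 36% of their change in bond order on average. This path has a 19.6 kcal/mol barrier in electronic energy above the separated molecules at ωB97M-V/def2-TZVP//B3LYP-D3(BJ)/def2-SVP in the gas phase on the endo meta path.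

The endo form of the para pairing remains. C3-C5 stands at 24% of its change in bond order at the transition state of the endo para path, and C6-C1 stands at 46% of its change in bond order. The two forming bonds have made 35% of their change in bond order on average. The computed path shows a 19.4 kcal/mol barrier in electronic energy above the separated molecules at ωB97M-V/def2-TZVP//B3LYP-D3(BJ)/def2-SVP in the gas phase on the endo para path.

Set the two para paths side by side: the barrier in electronic energy above the separated molecules at ωB97M-V/def2-TZVP//B3LYP-D3(BJ)/def2-SVP in the gas phase of the exo para path and that of the endo para path lie 0.9 kcal/mol apart, which counts as about the same. The exo para path and the endo para path lie too close to name a winner. The four barriers span a range of 1.2 kcal/mol between the lowest and the highest value of the barrier in electronic energy above the separated molecules at ωB97M-V/def2-TZVP//B3LYP-D3(BJ)/def2-SVP in the gas phase in the series. Within the exo pair, the barrier in electronic energy above the separated molecules at ωB97M-V/def2-TZVP//B3LYP-D3(BJ)/def2-SVP in the gas phase of the exo para path and that of the exo meta path lie 1.0 kcal/mol apart, which counts as about the same. Across the two pairings and the two names, the barrier in electronic energy above the separated molecules at ωB97M-V/def2-TZVP//B3LYP-D3(BJ)/def2-SVP in the gas phase on the endo meta path, 19.6 kcal/mol, is higher than that on the exo para path, 18.4 kcal/mol. The remaining comparisons run the same way across the table of paths: the barrier in electronic energy above the separated molecules at ωB97M-V/def2-TZVP//B3LYP-D3(BJ)/def2-SVP in the gas phase on the exo meta path, 19.4 kcal/mol, and that on the endo para path, 19.4 kcal/mol, are about the same. Within the endo pair, the barrier in electronic energy above the separated molecules at ωB97M-V/def2-TZVP//B3LYP-D3(BJ)/def2-SVP in the gas phase on the endo para path, 19.4 kcal/mol, and that on the endo meta path, 19.6 kcal/mol, are about the same.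

Now the two new bonds on each path. Recall that C1 carries the ethyl group and C5 carries the formyl group. Take the meta pairing: C3-C1 is further along than C6-C5 at the transition state of the exo meta path, and at the transition state of the endo meta path, C6-C5 is less advanced than C3-C1. For the para pairing, at the transition state of the exo para path, C6-C1 is further along than C3-C5, and at the transition state of the endo para path, C6-C1 is further along than C3-C5.

How even is the making of the two bonds? For the exo forms the calculation finds a synchronicity of 0.77 at the transition state of the exo meta path and a synchronicity of 0.69 at the transition state of the exo para path. For the endo forms it finds a synchronicity of 0.73 at the transition state of the endo meta path and a synchronicity of 0.68 at the transition state of the endo para path. Where along the way do the four saddle points stand? The transition state is early in all four paths. What remains is the energy of the whole reaction, from the two molecules to each ring: in rising order of the reaction energy in electronic energy between the separate, relaxed molecules of the two sides at ωB97M-V/def2-TZVP//B3LYP-D3(BJ)/def2-SVP in the gas phase: the endo meta path, -43.6 kcal/mol, and the endo para path, -43.6 kcal/mol, and the exo meta path, -43.6 kcal/mol, and the exo para path, -43.6 kcal/mol, about the same.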